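Two bonds have to be made in `O=C1CC[N+:8](=[CH2:1])[N-:3]1.C/[CH:5]=[CH:7]\CC#N>>C[C@@H:5]1[CH2:1][N:8]2CCC(=O)[N:3]2[C@@H:7]1CC#N`: C1-C5 and N3-C7. Alongside them, C1-N8 drops to a single bond and C5-C7 drops to a single bond. As drawn, from left to right, this step is a 1,3-dipolar cycloaddition of an azomethine imine to an alkene.

The left-hand partner, `[CH2:1]=[N+:8]1CCC(=O)[N-:3]1`, is a five-membered ring with a carbonyl group and two nitrogens side by side. N3 sits between the carbonyl carbon and N8, and the drawing gives it the minus sign. N8 carries the plus sign and the methylene carbon C1, which stands outside the ring. The right-hand partner, `C/[CH:5]=[CH:7]\CC#N`, is an open-chain alkene drawn cis. C5 bears the methyl group and C7 bears the cyanomethyl group. In the product as drawn, `C[C@@H:5]1[CH2:1][N:8]2CCC(=O)[N:3]2[C@@H:7]1CC#N`, the three atoms C1, N8 and N3 bridge the alkene carbons C5 and C7. Both alkene carbons end up as ring carbons, each still holding its group. The product holds two five-membered rings sharing a nitrogen-nitrogen bond. The cyano group and the carbonyl group come through unchanged as drawn.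

For the numbers along the path, here the level is B3LYP-D3(BJ)/def2-SVP in the gas phase, energies are told in electronic energy and a barrier is measured from the complex of the two partners, save where something else is named. For the bonds, bond orders are Wiberg bond orders in the IAO basis. The atoms to watch are C1 with C5 and N3 with C7. 24% of the way along the stretch of the path in which the bonds change, the electronic energy at B3LYP-D3(BJ)/def2-SVP in the gas phase lies 12.7 kcal/mol above the complex of the two partners; C1-C5 measures 2.42 Å (bond order 0.16), N3-C7 measures 2.45 Å (0.13).

Where along the stretch in which C1-C5 and N3-C7 change does the transition state lie? The transition state is reached at 44% of the stretch of the path in which the bonds change. How high does the energy stand there? The calculation gives a barrier that comes to 17.0 kcal/mol in electronic energy above the complex of the two partners at B3LYP-D3(BJ)/def2-SVP in the gas phase. Right beside it stands a barrier that comes to 21.0 kcal/mol in electronic energy above the complex of the two partners at ωB97M-V/def2-TZVP//B3LYP-D3(BJ)/def2-SVP in the gas phase. Does that make the transition state early or late? Early or late is judged here by the bond orders: on average the two forming bonds have come 38% of their way at the transition state (early under 40%, late over 60%), which makes it early; the place on the way, in per cent of the stretch, is a second measure. In shape it is endo, the reference group being the methyl group on C5. The path runs in one stage.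

Now the same two bonds again, C1-C5 and N3-C7, on the way down. 75% of the way along the stretch of the path in which the bonds change, the electronic energy at B3LYP-D3(BJ)/def2-SVP in the gas phase lies 1.9 kcal/mol above the complex of the two partners; C1-C5 measures 1.66 Å (bond order 0.88), N3-C7 measures 1.96 Å (0.66). From the point at 75% of that stretch the energy has 34.2 kcal/mol yet to fall to the minimum at the product end of the path. The step as a whole comes out with a reaction energy of -32.3 kcal/mol in electronic energy between the minima at the two ends of the path at B3LYP-D3(BJ)/def2-SVP in the gas phase.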